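Look at which groups sit on the labelled atoms in this reaction: `C[C:7](Cl)=[C:1]=O.COC(=O)OC[CH:9]=[O:5]>>COC(=O)OC[C@@H:9]1[C@@:7](C)(Cl)[C:1](=O)[O:5]1`. What do you see on the left? You see a ketene, and C7 is its substituted end: it carries a methyl group and a chlorine and is double-bonded to C1. C1 also has a double bond to an unlabelled oxygen, so it stands between two double bonds. The second molecule is an aldehyde. C9 carries one hydrogen and a double bond to O5. Next to C9 stands a methylene group, and that methylene bears the methyl carbonate group.

What does the right side tell you? Walk around the product by its labels: C9 is joined to C7, C7 to C1, C1 to O5, and O5 back to C9. The product is thus a four-membered lactone. Which atoms pair up, then? C7 meets C9, so carbon joins carbon at one end, and C1 meets O5, so carbon joins oxygen at the other.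

Which bonds must change? Two bonds form: C7-C9 and C1-O5. You also lose two drawn double bonds: C7-C1 drops to a single bond, and C9-O5 drops to a single bond. The oxygen on C1 keeps its double bond and becomes the lactone carbonyl. Does the carbonate take part? No: none of its atoms bears a label, and it simply hangs from the ring through the methylene group. Now count the groups on C7 in the product: methyl, chlorine, C1 and C9, four different ones. C9 also has four different groups, so the product as drawn has two stereocentres.

So what does it cost to reach the saddle point on the way from the two partners to this lactone?

Energies are electronic, at B3LYP-D3(BJ)/def2-SVP; the barrier is counted from the complex of the two partners; each number in a solvent rests on single points at the gas-phase geometries and is set against the gas phase; 0.5 kcal/mol or less counts as about the same. For this step the calculation gives a barrier of 27.3 kcal/mol in the gas phase. Acetonitrile lowers the barrier by 0.2 kcal/mol in the conductor-like model and lowers it by 0.4 kcal/mol in SMD: both count as about the same as in the gas phase. Toluene lowers the barrier by 0.1 kcal/mol in the conductor-like model and lowers it by 0.1 kcal/mol in SMD: both count as about the same as in the gas phase. Acetonitrile and toluene leave the barrier about where the other does, 0.1 kcal/mol apart, both in the conductor-like model. Charges are IAO charges. The labelled atoms are C7 and C1 of the ketene and C9 and O5 of the aldehyde, and the bonds changing at them are C7-C9 and C1-O5, which form, and C7-C1 and C9-O5, which drop to single bonds. The labelled atoms bear about as much charge, whatever its sign, at the transition state as at the reactant end of the path. In every 100 steps computed alike whose labelled atoms bear about as much charge, signs aside, at the transition state, acetonitrile in the conductor-like model lowers the barrier in 51, raises it in 16 and leaves it about the same in 33: this step belongs to the 33 with about the same barrier; in SMD acetonitrile leaves this step's barrier about the same.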